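`Clc1ccc([C+]([CH:4]=[CH2:7])[CH:2]=[CH2:9])cc1>>Clc1ccc(C2=[CH:2][CH2:9][CH2:7][CH+:4]2)cc1`

`c1cc([C+]([CH:4]=[CH2:7])[CH:2]=[CH2:9])co1>>c1cc(C2=[CH:2][CH2:9][CH2:7][CH+:4]2)co1`

One class holds both reactions shown: taken from left to right as drawn, either one is a 4 pi electrocyclic ring closure of a pentadienyl cation.

Common to the 4-chlorophenyl member and the 3-furyl member is the open chain of five carbons on the left-hand side: C9, C2, a central unlabelled carbon, C4 and C7, with the formal positive charge drawn on the central carbon and double bonds drawn at C2-C9 and C7-C4. The right-hand side of each reaction is a five-membered ring built entirely of carbon atoms. That ring has one bond that the left-hand side lacks: C7-C9 forms between the two chain ends and closes the ring. In the same reaction, C7-C4 drops to a single bond and C2-C9 drops to a single bond. The right-hand side draws a new double bond in the ring from the central carbon to C2, and it draws the formal positive charge on C4. The one group that is changed is the substituent on the central carbon: 4-chlorophenyl in one member, 3-furyl in the other. On both sides of each reaction that carbon is bonded to C2 and to C4, which places the group next to these two atoms, and C7 and C9 lie one atom beyond them.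

Reactants and products keep their gas-phase structures, and the solvent model is applied to these in a single-point calculation; the reaction energies compared are electronic ones, from the single level B3LYP-D3(BJ)/def2-SVP; two reaction energies within 1.0 kcal/mol of each other are too close to call; otherwise the more negative one is named as the lower; one definition serves both members: right-hand side less left-hand side, taken between the reactant and the product, each at its lowest located minimum.

In the gas phase the reaction energy of the 4-chlorophenyl member is -7.8 kcal/mol and that of the 3-furyl member -7.4 kcal/mol: too close to call, the difference being 0.4 kcal/mol.

For the reaction energy in a conductor-like polarizable continuum model of acetonitrile the calculation returns -15.6 kcal/mol for the 4-chlorophenyl member and -12.7 kcal/mol for the 3-furyl member; the 4-chlorophenyl member's reaction energy is the lower of the two, by 2.9 kcal/mol.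

The difference, the 3-furyl member's reaction energy less the 4-chlorophenyl member's, is itself a reaction energy: that of a formal exchange, the 3-furyl member's reaction run forwards and the 4-chlorophenyl member's run backwards.

From the gas phase to the conductor-like model of acetonitrile, -7.8 kcal/mol is the shift of the 4-chlorophenyl member's reaction energy and -5.3 kcal/mol that of the 3-furyl member's; the difference was +0.4 kcal/mol and becomes +2.9 kcal/mol: a change of 2.5 kcal/mol.

From 33 reactions of this class 46 pairs were formed and counted: the median sizes are 4.7 kcal/mol for the shift of a reaction energy and 2.0 kcal/mol for the change of a difference; in eight pairs out of ten the change stays at 3.7 kcal/mol or less; a lower member is named in the gas phase in 44 pairs; in the conductor-like model of acetonitrile that member stays lower in 42, gives way in none, and the call is too close in 2; the pairs counted for the class include this pair.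

Given a further pair from this class, carry the difference in the gas phase over unchanged; eight times out of ten the difference in the conductor-like model of acetonitrile lies within 3.7 kcal/mol of that; in 42 of the 44 ranked pairs the lower member stays the same; one reaction energy alone shifts by 4.7 kcal/mol in the median, at least double the 2.0 kcal/mol of a difference; agreement between the two settings is counted; the accuracy of the continuum model is a separate matter.

Carried over unchanged, this pair's difference would be off by 2.5 kcal/mol, within the 3.7 kcal/mol allowed; no ranking can be given in the gas phase; in the conductor-like model of acetonitrile the 4-chlorophenyl member is the lower.

How often such an estimate holds was counted on some computed cases of the class; for further cases it may hold less often.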